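Note to self, read the drawing slowly. As drawn: `COC(=O)c1sc2c([n:7]cc(Oc3cc(OC)ccc3)c2)c1N.[Br:6][CH2:3]C=C>>O(C)c1cccc(c1)Oc1c[n+:7](c2c(sc(C(OC)=O)c2N)c1)[CH2:3]C=C.[Br-:6]`. The substrate has a pyridine-type ring fused to a thiophene ring. N7 is the nitrogen of the ring fused to the thiophene. One neighbour of N7 is a ring carbon bearing only hydrogen, and the next atom round carries the aryloxy group, which has a methoxy group of its own. The other neighbour of N7 is a fusion carbon, joined to the thiophene carbon that holds the amino group. The methyl ester sits on the next thiophene carbon, beside the ring sulfur. In the allyl bromide, C3 is a methylene carbon between Br6 and a vinyl group. In the products N7-C3 forms, C3-Br6 breaks, N7 carries a formal positive charge and Br6 stands alone as bromide.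

The change drawn is an SN2 attack on an alkyl halide by the ring nitrogen of a pyridine-type heteroarene.

How high is the barrier of this step? Which kind of energy goes into that figure, and from which zero is it counted?

Convention for these notes: gas-phase electronic energy is meant, counted from the separate molecules, unless said otherwise. The coordinates and energies were obtained with a neural network potential, OrbMol v2. This step has a 32.1 kcal/mol barrier above the separate molecules, in electronic energy. The barrier belongs to one starting conformer.

Now the kind of energy. The next kind on my list is free energy with low modes after Grimme. That treatment scores each vibration somewhere between a spring-like oscillator and a free rotor, and the softer the vibration, the closer to the rotor. Free energy (low modes after Grimme, 1 atm and 298 K) in place of electronic energy lifts the barrier from the isolated molecules by 14.6 kcal/mol. That leaves the step with a 46.7 kcal/mol barrier above the isolated molecules, in free energy.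

Last question: from where is the barrier counted? With two partners there are two zeros, the isolated molecules and the minimum that the two partners form together. The second zero gives a 38.8 kcal/mol barrier above the partners' complex, in electronic energy. From the two partners' complex the electronic barrier is 6.7 kcal/mol higher than from the separated molecules. The free-energy figure from that same zero is a 40.5 kcal/mol barrier above the complex of both partners, in free energy. The potential approximates ωB97M-V with def2-TZVPD.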